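`C[CH2:3][OH:4].COc1ccccc1[C:9](C(F)F)=[O:7]>>C[CH:3]=[O:4].COc1ccccc1[C@H:9](C(F)F)[OH:7]`

`C[CH2:3][OH:4].CC[C:9](C(F)F)=[O:7]>>C[CH:3]=[O:4].CC[C@H:9](C(F)F)[OH:7]`

Taken from left to right as drawn, the one reaction is an uncatalysed transfer of two hydrogens from an alcohol to a carbonyl group and so is the other.

The single change between the two structures is the group on C9: the 2-methoxyphenyl member has a benzene ring there, with a methoxy group on the ring carbon adjacent to the one attached to C9, and the ethyl member has an ethyl group in its place. On the left-hand side of each reaction stand ethanol and a ketone, in which C9 carries the varied group and a difluoromethyl group and is double-bonded to O7. On the right-hand side stand acetaldehyde and the secondary alcohol with the carbon skeleton of that ketone.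

The bond changes are the same in the two members. The right-hand side has the bonds H3-C9 and H4-O7, which are absent on the left-hand side, and the bonds H3-C3 and O4-H4 are gone. C3-O4 rises to a double bond, and C9-O7 drops to a single bond.

On both sides the varied group stands directly on C9, one of the atoms whose bonds change, and its attached carbon is two bonds from O7. C3 and O4 belong to the other molecule on both sides. The methoxy group of the 2-methoxyphenyl member lies further off from C9, on the ring.

Lower means more negative or less positive, and a lower member is named only where the two differ by more than 1.0 kcal/mol; the same structures, optimised at B3LYP-D3(BJ)/def2-SVP, are used for both kinds of energy, and the harmonic frequencies come from that level; both reaction energies are defined alike: the difference between the separate, relaxed molecules of the two sides, with the left-hand side subtracted; only the kind of energy changes; level and medium stay B3LYP-D3(BJ)/def2-SVP and the gas phase; each free energy is that of ideal gases at 1 atm and 298.15 K.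

The 2-methoxyphenyl member has a reaction energy of -4.2 kcal/mol in electronic energy, the ethyl member one of -3.5 kcal/mol, 0.7 kcal/mol from each other: no lower member is named.

For the reaction energy in free energy the calculation returns -4.5 kcal/mol for the 2-methoxyphenyl member and -3.0 kcal/mol for the ethyl member: a difference of 1.5 kcal/mol, and the 2-methoxyphenyl member lies lower.

On paper, the ethyl member's reaction forwards and the 2-methoxyphenyl member's backwards add up to an exchange, whose energy is the ethyl member's reaction energy less the 2-methoxyphenyl member's.

The shifts from electronic energy to free energy are -0.3 kcal/mol (the 2-methoxyphenyl member) and +0.5 kcal/mol (the ethyl member); that takes the difference from +0.7 kcal/mol to +1.5 kcal/mol: a change of 0.8 kcal/mol.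

In this class, where 242 pairs of 215 reactions are counted, the median sizes are 0.9 kcal/mol for the shift of a reaction energy and 0.4 kcal/mol for the change of a difference; in eight pairs out of ten the change stays at 0.9 kcal/mol or less; of 153 pairs with a lower member in electronic energy, that member is still the lower in free energy in 142, the other one in none, and the call is too close in 11; this pair was itself counted.

If a further pair from the class is to be judged, estimate the difference in free energy by the one in electronic energy; eight times out of ten the two lie within 0.9 kcal/mol; of the 153 ranked pairs the ranking survives in 142; the 0.4 kcal/mol of a difference compares with 0.9 kcal/mol for a reaction energy on its own: at least double; the 0.9 kcal/mol reflects how the differences scatter, not how accurate the harmonic treatment is.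

Held against that rule, this pair's difference changes by 0.8 kcal/mol, within the rule's 0.9 kcal/mol; the call is too close in electronic energy; in free energy the lower reaction energy belongs to the 2-methoxyphenyl member.

How often such an estimate holds was counted on some computed cases of the class; for further cases it may hold less often.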